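`FC(F)(F)/[CH:7]=[CH:4]\[O:2][CH2:9][CH:8]=[CH2:6]`

Two bonds carry this step: C7-C6 forms and O2-C9 breaks. The starting molecule is `FC(F)(F)/[CH:7]=[CH:4]\[O:2][CH2:9][CH:8]=[CH2:6]`, in which O2 links the vinyl carbon C4 to the allyl methylene C9. C7 bears the trifluoromethyl group, and C6 is the terminal methylene of the allyl part.

What happens to the bonds in between? In the drawn structures C4-O2 rises to a double bond and C9-C8 rises to a double bond. C7-C4 drops to a single bond, and C8-C6 drops to a single bond. The outcome is the aldehyde `FC(F)(F)[C@@H:7]([CH2:6][CH:8]=[CH2:9])[CH:4]=[O:2]`, where C7 now holds the allyl chain through C6.

What shape does the saddle point take? The reacting atoms O2, C4, C7, C6, C8 and C9 form a ring of six atoms there, and the optimised structure has this ring as a boat. The geometries of the saddle point and of the minima on both sides come from B3LYP-D3(BJ)/def2-SVP in the gas phase.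

How high is the barrier on these geometries, and how does the number differ from one named level to another? One convention comes before any number: energies are given in electronic energy at B3LYP-D3(BJ)/def2-SVP in the gas phase, unless something else is named, and a barrier is counted from the reactant at its lowest located minimum.

For the geometry's own level, the calculation finds a barrier of 29.1 kcal/mol in electronic energy above the reactant at its lowest located minimum at B3LYP-D3(BJ)/def2-SVP in the gas phase. The energy balance of the step is a reaction energy in electronic energy between the separate, relaxed molecules of the two sides at B3LYP-D3(BJ)/def2-SVP in the gas phase that comes to -17.6 kcal/mol.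

What does a single point with the next name on the list give? The answer is a barrier of 36.6 kcal/mol in electronic energy above the reactant at its lowest located minimum at M06-2X/def2-TZVP//B3LYP-D3(BJ)/def2-SVP in the gas phase. As for the difference, in electronic energy in the gas phase, the change from B3LYP-D3(BJ)/def2-SVP to M06-2X/def2-TZVP//B3LYP-D3(BJ)/def2-SVP raises the barrier, counted from the reactant at its lowest located minimum, by 7.6 kcal/mol. The two sides of the step are separated by a reaction energy in electronic energy between the separate, relaxed molecules of the two sides at M06-2X/def2-TZVP//B3LYP-D3(BJ)/def2-SVP in the gas phase that comes to -16.7 kcal/mol.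

And the third level? Here the saddle point stands at a barrier of 36.2 kcal/mol in electronic energy above the reactant at its lowest located minimum at ωB97X-D/def2-SVP//B3LYP-D3(BJ)/def2-SVP in the gas phase. Beside it stands a reaction energy in electronic energy between the separate, relaxed molecules of the two sides at ωB97X-D/def2-SVP//B3LYP-D3(BJ)/def2-SVP in the gas phase that comes to -19.7 kcal/mol. Against the geometry's own level, in electronic energy in the gas phase, the change from B3LYP-D3(BJ)/def2-SVP to ωB97X-D/def2-SVP//B3LYP-D3(BJ)/def2-SVP raises the barrier, counted from the reactant at its lowest located minimum, by 7.1 kcal/mol.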